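The question: what happens to the bonds in the step `C[C:4](=[CH2:8])[CH-:3][N+:7](C1CC1)=[CH2:5]>>C[C:4]1=[CH:3][N:7](C2CC2)[CH2:5][CH2:8]1`, where does its transition state lie, and how high is its barrier?

C5-C8 forms, and the drawing has no bond that breaks outright. Around the new bond, C4-C8 drops to a single bond, N7-C5 drops to a single bond and C3-C4 rises to a double bond. The atoms C5 and C8 are the two methylene ends of the chain through N7, C3 and C4, so the chain closes on itself. The product carries a five-membered ring with nitrogen in it. The step drawn here, read from left to right, is a 1,5-electrocyclisation of a C-vinyl azomethine ylide.

The substituents are few: N7 carries a cyclopropyl group and C4 carries a methyl group. In the reactant C3 bears the formal negative charge and N7 the formal positive charge, and in the product both formal charges are gone.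

How long is C5-C8 at the transition state, how far has each bond moved there, and where between reactant and product does that place the saddle point? The optimised structure has C5-C8 at 2.49 Å at the transition state, against C5-C8 at 1.54 Å at the product end of the path. Charges are IAO charges and bond orders are Wiberg bond orders in the IAO basis, at B3LYP-D3(BJ)/def2-SVP. The new bond stands at a C5-C8 bond order of 0.43 at the transition state. C5-C8 has covered 31% of the way to its product bond order. Around it, the same structure has a C3-C4 bond order of 1.46, an N7-C5 bond order of 1.29 and a C4-C8 bond order of 1.43. The saddle point is early, and along the path the bonds change in one stage.

Do the two carbons that are joining change their charge on the way to the saddle point? One end of the new bond has C5 with a charge of -0.34 e at the reactant end of the path, then C5 with a charge of -0.27 e at the transition state. The other end has C8 with a charge of -0.37 e at the reactant end of the path, then C8 with a charge of -0.36 e at the transition state.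

That leaves the energy: how high is the step, and where does it end? Unless something else is named, an energy here is an electronic energy at PBE0-D3(BJ)/def2-SVP on geometries from B3LYP-D3(BJ)/def2-SVP in the gas phase and a barrier is counted from the minimum at the reactant end of the path. The climb comes out as a barrier of 8.9 kcal/mol at PBE0-D3(BJ)/def2-SVP//B3LYP-D3(BJ)/def2-SVP in the gas phase, in electronic energy, above the minimum at the reactant end of the path. The ring closure ends with a -47.3 kcal/mol reaction energy at PBE0-D3(BJ)/def2-SVP//B3LYP-D3(BJ)/def2-SVP in the gas phase, in electronic energy, between the minima at the two ends of the path.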